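In `c1ccc(/[CH:4]=[CH:2]\[CH2:7][O:6][C:5]#[N:1])nc1>>c1ccc([C@@H:4]([N:1]=[C:5]=[O:6])[CH:2]=[CH2:7])nc1`, a pyridine ring sits on the alkene carbon C4, bonded through the ring carbon next to the ring nitrogen, and the alkene partner C2 carries the methylene carbon C7, which holds the cyanate group through O6. The step drawn here, read from left to right, is a [3,3]-sigmatropic rearrangement of an allylic cyanate or thiocyanate to an isocyanate or isothiocyanate. The reactant `[N:1]#[C:5][O:6][CH2:7]/[CH:2]=[CH:4]\c1ccccn1` is drawn with the pyridine ring and C7 on the same side of the C2-C4 double bond, and its cyanate group runs from O6 to C5, which is triply bonded to N1. The product `[CH2:7]=[CH:2][C@H:4]([N:1]=[C:5]=[O:6])c1ccccn1` is an isocyanate in which C4 is a stereocentre bearing hydrogen, the pyridine ring, N1 and a vinyl group made up of C2 and C7. The N1-C4 bond forms and the O6-C7 bond breaks. C2-C4 drops to a single bond, C7-C2 rises to a double bond, C5-O6 rises to a double bond, and N1-C5 drops from a triple to a double bond. At the saddle point the reacting atoms form a ring of six atoms. Every barrier here is an electronic energy at B3LYP-D3(BJ)/def2-SVP; barriers are heights above the reactant at its lowest located minimum; no structure was relaxed in a solvent model: each such model acts on the gas-phase geometries as they are. For this step a barrier of 13.7 kcal/mol in a conductor-like polarizable continuum model of acetonitrile stands beside one of 13.6 kcal/mol in the SMD (solvation model based on density) continuum model of acetonitrile; that makes a shift of -0.1 kcal/mol. Across the 384 steps counted in this class, eight of ten shifts lie from -1.3 kcal/mol to -0.3 kcal/mol, around a median of -0.7 kcal/mol; this step belongs to those counted and lies above that span. With a further step of the class in view, to get the barrier in the SMD model of acetonitrile, take 0.7 kcal/mol off the one in the conductor-like model of acetonitrile; the margin that goes with the estimate is 0.6 kcal/mol, the farthest that the span runs from its median; such a margin leaves each model's own error aside; at 0.6 kcal/mol the margin is over half of the median's 0.7 kcal/mol: the rule says which way the barrier shifts rather than how far. This step's barrier by the rule is 13.7 kcal/mol less 0.7 kcal/mol, which is 13.0 kcal/mol; in the SMD model of acetonitrile the calculation finds 13.6 kcal/mol, a distance of 0.6 kcal/mol, inside the margin; with nothing taken off the gap would be 0.1 kcal/mol: on this step the rule does worse than leaving the barrier as it is; a step past the span's end nearer the median may still be inside the margin, which goes by the longer side.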